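Look at what sits around the reacting atoms. The ring partner `O=C1CC[N+:5](=[CH2:4])[N-:1]1` has a bare methylene end, C4, double-bonded to the positively charged ring nitrogen N5. At the other end of this dipole stands the negatively charged nitrogen N1, and right next to N1 sits the ring carbonyl. The second partner, `CC(=O)OCC[C:7]#[CH:6]`, is a terminal alkyne: C6 carries only a hydrogen, and C7 carries a two-carbon chain that ends at the oxygen of an ester group.

Either end of the dipole can bond to either alkyne carbon, and that gives a fork with two branches. In the substituted carbon at carbon path, `O=C1CC[N+:5](=[CH2:4])[N-:1]1.CC(=O)OCC[C:7]#[CH:6]>>CC(=O)OCC[C:7]1=[CH:6][N:1]2C(=O)CC[N:5]2[CH2:4]1`, C4-C7 and N1-C6 form, and the product is `CC(=O)OCC[C:7]1=[CH:6][N:1]2C(=O)CC[N:5]2[CH2:4]1`: the chain-bearing C7 ends up bonded to the methylene C4, and C6, with its hydrogen, ends up bonded to N1. In the substituted carbon at nitrogen path, `O=C1CC[N+:5](=[CH2:4])[N-:1]1.CC(=O)OCC[C:7]#[CH:6]>>CC(=O)OCC[C:7]1=[CH:6][CH2:4][N:5]2CCC(=O)[N:1]21`, C4-C6 and N1-C7 form, and the product is `CC(=O)OCC[C:7]1=[CH:6][CH2:4][N:5]2CCC(=O)[N:1]12`: here the chain-bearing carbon sits directly on N1, next to the ring carbonyl. On both paths C4-N5 drops to a single bond and C6-C7 drops from a triple to a double bond. Each product is a pair of fused five-membered rings that share a nitrogen-nitrogen bond.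

The forecaster reasoned that C4 would be the electrophilic end of the dipole and that N1 would be the nucleophilic end. It reasoned that the alkyl chain would be a mild donor, with the larger occupied lobe on C7 and the larger empty lobe on C6, but this ranking is probably mistaken, since an alkyl donor usually puts the larger occupied lobe on the terminal carbon, C6. From its own ranking, the forecaster argued that both orbital pairings would then join C4 to C7 and N1 to C6. The forecaster thought that the bare methylene would also approach the chain-bearing carbon more easily than N1 would. The forecaster expected that the substituted carbon at carbon path would have the lower barrier and that the gap would be moderate.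

The level is ωB97M-V/def2-TZVP//B3LYP-D3(BJ)/def2-SVP in the gas phase, the energies are given in electronic energy and a barrier is counted from the separated molecules, unless something else is named. On the two barriers, the blind forecast that the substituted carbon at carbon path would have the lower barrier does not hold: the barrier in electronic energy above the separated molecules at ωB97M-V/def2-TZVP//B3LYP-D3(BJ)/def2-SVP in the gas phase on the substituted carbon at nitrogen path, 5.8 kcal/mol, is lower than that on the substituted carbon at carbon path, 9.6 kcal/mol. The blind forecast of 2.5 kcal/mol for the gap by which the substituted carbon at carbon path would lie below the other, both barriers taken in electronic energy above the separated molecules at ωB97M-V/def2-TZVP//B3LYP-D3(BJ)/def2-SVP in the gas phase, came out 6.3 kcal/mol too large.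

How far have the bonds come at the two transition states? Charges are IAO charges and bond orders are Wiberg bond orders in the IAO basis, at B3LYP-D3(BJ)/def2-SVP. The transition state is early in both paths. Take the path that joins C4 to C7. C4-C7 has made 34% of its change in bond order at the transition state of the substituted carbon at carbon path, and N1-C6 has made 27% of its change in bond order. Now the path that joins C4 to C6. C4-C6 has made 35% of its change in bond order at the transition state of the substituted carbon at nitrogen path, and N1-C7 has made 19% of its change in bond order. At the transition state of the substituted carbon at nitrogen path, C4-C6 is further along than N1-C7.

The fork can now be stated as one number: the barrier in electronic energy above the separated molecules at ωB97M-V/def2-TZVP//B3LYP-D3(BJ)/def2-SVP in the gas phase of the substituted carbon at carbon path lies 3.8 kcal/mol above that of the substituted carbon at nitrogen path. The substituted carbon at nitrogen path is favoured over the substituted carbon at carbon path, of the paths computed.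

Where does each transition state carry its charge? Begin at the methylene end, the atom that both paths share as a bonding partner. The charge on C4 at the transition state of the substituted carbon at nitrogen path, -0.15 e, and that at the transition state of the substituted carbon at carbon path, -0.17 e, are about the same. At the other end of the dipole, the calculation places -0.31 e on N1 at the transition state of the substituted carbon at nitrogen path, against -0.29 e on N1 at the transition state of the substituted carbon at carbon path. The ends of the alkyne are the atoms that change places between the two paths. With N1 bonding to the chain-bearing carbon, the alkyne ends show 0.03 e on C7 at the transition state of the substituted carbon at nitrogen path and -0.27 e on C6. With C4 bonding to the chain-bearing carbon, they show -0.09 e on C7 at the transition state of the substituted carbon at carbon path and -0.18 e on C6.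

What about the two products? The reaction energy in electronic energy between the separate, relaxed molecules of the two sides at ωB97M-V/def2-TZVP//B3LYP-D3(BJ)/def2-SVP in the gas phase on the substituted carbon at nitrogen path, -61.5 kcal/mol, and that on the substituted carbon at carbon path, -62.1 kcal/mol, are about the same. The same two saddle points also carry a second pair of barriers. The barrier in electronic energy above the separated molecules at B3LYP-D3(BJ)/def2-SVP in the gas phase on the substituted carbon at carbon path, 5.1 kcal/mol, is higher than that on the substituted carbon at nitrogen path, -0.9 kcal/mol.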